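The forecaster could see the structures, the bonds that change and the medium, and it could see no number. Drawn out, the reaction is `C1CCC[NH+:5]1[C@@](OCC(F)(F)F)([C@H]1Cc2ccccc2C[C@@H]1S(c1ccc(Oc2ccccc2)cc1)(=O)=O)[O-:1].c1c[nH:4][c:8](cc1)=[O:10]>>O(CC(F)(F)F)[C@@]([N:5]1CCCC1)([OH:1])[C@H]1Cc2c(cccc2)C[C@@H]1S(c1ccc(Oc2ccccc2)cc1)(=O)=O.[c:8]1([n:4]cccc1)[OH:10]`. The drawing shows a proton relay through 2-pyridone that turns a zwitterionic tetrahedral adduct into the neutral form.

In the substrate, one carbon bears O1, N5 and a trifluoroethoxy group. O1 carries a formal negative charge, and N5 carries H5 and a formal positive charge. In the pyridone, N4 carries H4 and C8 carries O10. In the reaction as drawn, O1-H4 and H5-O10 form, while N5-H5 and N4-H4 break.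

What has to be known? How high does the barrier lie, and where does H4 stand between N4 and O1 in the transition structure?

The forecaster reasoned that separated charges would leave the reactant high in energy in the gas phase. It expected the step to be downhill and to need little reorganisation. The forecaster thought that the zero-point loss of the two stretching modes should reduce the barrier further. It judged that the trifluoroethoxy group would make O1 somewhat less basic. The forecaster concluded that O1 would remain the strongest base present. H4 should sit close to the centre between N4 and O1, the forecaster reasoned. N4-H4 should be stretched well beyond its normal length. O1-H4 should be slightly longer than N4-H4, because the step was expected to be downhill.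

Every one of those expectations needs a number. What stands behind the numbers has to be stated first. Structures and energies rest on OrbMol v2 (a neural network potential). For all that comes next, counting starts at the reactant-side minimum, in gas-phase free energy (low modes after Grimme, at 298 K and 1 atm); at the start of the path the molecules form one complex.

How high is the barrier, then? The computation shows a 2.6 kcal/mol barrier. The blind guess of 3.0 kcal/mol for the barrier turned out 0.4 kcal/mol too high. The barrier is counted from a single arrangement and conformer of the partners, and a lower one is not ruled out.

What of the other proton, H5? The breaking bond at N5 shows an N5-H5 separation of 1.04 Å at the reactant end of the path and N5-H5 measuring 1.10 Å at the transition state. The forming bond at O10 shows H5-O10 at 1.00 Å at the product end of the path and H5-O10 measuring 1.48 Å at the saddle.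

Distances alone leave open how much bonding is present, and a second measure is needed. Bond orders are Wiberg values, from GFN2-xTB. For the two bonds to H5, the optimised structure shows a bond order of 0.68 for N5-H5 in the transition state and a bond order of 0.20 for H5-O10. The pyridone ring has a part in this as well, with a bond order of 1.38 for O10-C8.

Now for the hydrogen between N4 and O1, the question asked at the start. The breaking bond at N4 has a bond order of 0.35 for N4-H4 at the transition state. Two values describe its length: N4-H4 measuring 1.05 Å in the path's first minimum and N4-H4 measuring 1.36 Å at the saddle. The guess of 1.22 Å for N4-H4 lay 0.14 Å too short. Of the two breaking bonds, N5-H5 at the saddle point, 1.10 Å, is shorter than N4-H4, 1.36 Å.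

One bond remains to be checked, the forming bond at O1, with a bond order of 0.51 for O1-H4 at the saddle. Two values describe its length as well: O1-H4 measuring 0.99 Å at the path's end and O1-H4 measuring 1.14 Å in the transition state. The guess of 1.30 Å for O1-H4 ended up 0.16 Å too long. The potential was trained to match ωB97M-V in def2-TZVPD. A correction fitted to DFT on steps of this kind lowered the energy of the saddle point by three tenths of a kcal/mol.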